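In `N#C[C:8]1=[C:4](c2cccc(F)c2)[C@H:7]2O[C@@H:3]1[CH:5]=[CH:2]2>>N#C[c:8]1[c:4](-c2cccc(F)c2)[cH:7]o[cH:3]1.[CH:2]#[CH:5]` the bonds that have to be broken are C7-C2 and C3-C5, and what has to be made is added bond order in C7-C4, C8-C3 and C5-C2.

The step drawn here, read from left to right, is a retro-Diels-Alder loss of an alkyne from a 7-oxanorbornadiene to a furan.

The reactant `N#C[C:8]1=[C:4](c2cccc(F)c2)[C@@H:7]2[CH:2]=[CH:5][C@H:3]1O2` is a bicycle with two bridgehead carbons, C7 and C3, each bearing one hydrogen. Three bridges join them. One is a lone oxygen atom. Another is the pair C4 and C8, joined by a double bond. The third is the pair C2 and C5, also joined by a double bond, each of these carbons bearing one hydrogen. The two carbon bridges and the bridgeheads make up a six-membered carbocycle, and the oxygen spans it.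

The substituents all stand on one of the carbon bridges. C8 carries the cyano group, and C4 carries a phenyl ring with a fluorine meta to its point of attachment. C7 is bonded to the aryl-bearing C4, and C3 to the cyano-bearing C8, so the two bridgeheads differ. The bridge of C2 and C5 carries hydrogen alone.

Both bonds that break run from a bridgehead to this unsubstituted bridge. C5-C2 rises to a triple bond, and these two carbons leave as ethyne, `C#C`. In the five-membered ring that remains, C7-C4 and C8-C3 each rise to a double bond, and C4-C8 drops to a single bond. The product `N#C[c:8]1[cH:3]o[cH:7][c:4]1-c1cccc(F)c1` is a furan whose ring oxygen is the former bridge, with C7 and C3 as its hydrogen-bearing carbons, the aryl group on C4 and the cyano group on C8.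

B3LYP-D3(BJ)/def2-SVP, gas phase, for energies, geometries and harmonic frequencies alike; in this class one molecule passes through the saddle point, and both barriers count from the reactant at its lowest located minimum. The energy that vibrations keep at absolute zero, the zero-point energy, differs between starting point and saddle point: that difference is added. In electronic energy 39.6 kcal/mol, with zero-point energy 36.1 kcal/mol: this reaction's correction comes to -3.5 kcal/mol. Four in five of 196 counted reactions of the class show a correction from -3.4 kcal/mol to -2.3 kcal/mol, median -2.9 kcal/mol. Taking 2.9 kcal/mol off the electronic barrier of each of these reactions gave the one with zero-point energy to within 0.6 kcal/mol in at least four cases in five: the margin to keep. What the median correction gives here, 36.7 kcal/mol, misses the computed 36.1 kcal/mol by 0.6 kcal/mol: inside the margin.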